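I start from the bonds in `C/[CH:9]=[S+:4]/[O-:7].FC(F)[C:1]1=[CH:6]CCCC1>>C[C@H:9]1[S:4][O:7][C@@H:6]2CCCC[C@:1]12C(F)F`. C9-C1 forms. O7-C6 forms. C9-S4 drops to a single bond, and C1-C6 drops to a single bond. No bond is drawn as breaking outright. The step drawn here, read from left to right, is a 1,3-dipolar cycloaddition of a sulfine (a thiocarbonyl oxide) to an alkene. The group on the reacting carbon of the ring sits under the dipole's middle atom, and the ring that holds the reacting double bond points away from that atom.

I read the partners next. C9 is bonded to S4 and carries a methyl group. O7 is bonded to S4 and bears the negative formal charge, and S4 bears the positive one. C1 carries the difluoromethyl group, and C6 is its neighbour across the double bond. The reacting atoms form a ring of five atoms at the transition state.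

Now the height of this step. One saddle point can be quoted as several numbers, all correct. Which kind of energy do I take? From which zero do I count? I settle the convention here: barriers are counted from the separated molecules; unless something else is named they are given in electronic energy, in the gas phase, at ωB97M-V/def2-TZVP//B3LYP-D3(BJ)/def2-SVP. On that footing the calculation gives a 20.7 kcal/mol barrier in electronic energy above the separated molecules at ωB97M-V/def2-TZVP//B3LYP-D3(BJ)/def2-SVP in the gas phase.

I go through the kinds of energy in turn. The first correction brings me to a 22.2 kcal/mol barrier in electronic energy with zero-point energy above the separated molecules at ωB97M-V/def2-TZVP//B3LYP-D3(BJ)/def2-SVP in the gas phase. The next kind stands at a 21.5 kcal/mol barrier in enthalpy above the separated molecules at ωB97M-V/def2-TZVP//B3LYP-D3(BJ)/def2-SVP in the gas phase.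

The harmonic treatment of the next kind comes out as a 35.8 kcal/mol barrier in free energy (harmonic, 1 atm) above the separated molecules at ωB97M-V/def2-TZVP//B3LYP-D3(BJ)/def2-SVP in the gas phase. This kind of barrier is the difference between the transition state and the starting point, and it is the quantity that enters the rate constant of a step. I switch the treatment of the low modes. That step brings me to a 36.1 kcal/mol barrier in free energy (low modes after Grimme, 1 atm) above the separated molecules at ωB97M-V/def2-TZVP//B3LYP-D3(BJ)/def2-SVP in the gas phase. Now the standard state. The harmonic treatment stands at a 33.9 kcal/mol barrier in free energy (harmonic, 1 M) above the separated molecules at ωB97M-V/def2-TZVP//B3LYP-D3(BJ)/def2-SVP in the gas phase. The treatment after Grimme stands at a 34.2 kcal/mol barrier in free energy (low modes after Grimme, 1 M) above the separated molecules at ωB97M-V/def2-TZVP//B3LYP-D3(BJ)/def2-SVP in the gas phase.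

One question is still open. Where does the count begin? Up to now I began at the separated molecules. The two partners can also form a complex, and that is a second zero. Counted from there, the saddle point stands at a 26.8 kcal/mol barrier in electronic energy above the complex of the two partners at ωB97M-V/def2-TZVP//B3LYP-D3(BJ)/def2-SVP in the gas phase. On the same zero I also note a 31.2 kcal/mol barrier in free energy (harmonic, 1 atm) above the complex of the two partners at ωB97M-V/def2-TZVP//B3LYP-D3(BJ)/def2-SVP in the gas phase.

How far apart do the two zeros lie? Counted from the complex of the two partners the barrier in electronic energy at B3LYP-D3(BJ)/def2-SVP in the gas phase is 9.8 kcal/mol higher than counted from the separated molecules. Keep basis-set superposition in mind: with a double-zeta basis, partners that sit close use each other's basis functions, so the complex and the saddle point both come out a few kcal/mol too low relative to the separated molecules.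

Where does the step lead? It ends at the bicyclic product `C[C@H]1SO[C@@H]2CCCC[C@@]21C(F)F`. The step has a reaction energy in electronic energy between the minima at the two ends of the path at B3LYP-D3(BJ)/def2-SVP in the gas phase that comes to -34.3 kcal/mol. The step shows a reaction energy in electronic energy between the minima at the two ends of the path at ωB97M-V/def2-TZVP//B3LYP-D3(BJ)/def2-SVP in the gas phase that comes to -28.2 kcal/mol.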